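As drawn, the reactant `C[C:1]1=[C:5](C)O[CH2:4][CH2:7][NH:6]1` is a six-membered ring that holds one oxygen and one nitrogen. C5 and C1 are joined by a double bond, and each of them carries a methyl group. C5 is bonded to the ring oxygen, C1 to N6, which bears a hydrogen. N6 is followed by the two methylene carbons C7 and C4, and C4 is tied to the oxygen.

What has to happen on the way to `[CH2-:7]/[NH+:6]=[C:1](/C)[C@:5]1(C)[CH2:4]O1`? C4-C5 forms, so a three-membered ring of C4, C5 and the oxygen closes. C4-C7 breaks, and the six-membered ring opens. In the drawn product C7 is a terminal methylene carbon with a formal negative charge, N6 carries a formal positive charge, and the double bond stands between C1 and N6. The labelled reaction is `C[C:5]1=[C:1](C)[NH:6][CH2:7][CH2:4]O1>>C[C@:5]1(/[C:1](C)=[NH+:6]\[CH2-:7])O[CH2:4]1`.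

What would one expect from these structures alone? The forecaster reasoned that a strong bond between two saturated methylene carbons is cleaved and that the product is a small ring with separated charges and no outside help. The step should therefore be heavily uphill, and the transition state was expected to lie late. The forecaster thought that C4 must loosen its bond to C7 before it can reach C5. It reasoned that C4-C7 would therefore change before C4-C5, and the path was expected to show two stages over one saddle point. The forecaster judged that the cleavage, the small ring and the charge separation should together give a very high barrier.

Now the conventions for the numbers. For the energies, the level is B3LYP-D3(BJ)/def2-SVP in the gas phase and the energies are given in electronic energy, unless something else is named; a barrier is counted from the minimum at the reactant end of the path. For the bonds, by bond order is meant the Wiberg bond order in the IAO basis, by charge the IAO charge.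

Where do the two carbon-carbon contacts of C4 stand at the start of the stretch? In the calculation, at 1% of the stretch of the path in which the bonds change the electronic energy at B3LYP-D3(BJ)/def2-SVP in the gas phase is 25.1 kcal/mol above the minimum at the reactant end of the path, with C4-C5 at 2.24 Å (bond order 0.02), C4-C7 at 1.82 Å (0.90).

The next thing to look at is the same pair of contacts close to the product end. There, at 96% of that stretch the energy is 72.0 kcal/mol, with C4-C5 at 1.64 Å (bond order 0.86), C4-C7 at 2.77 Å (0.09).

Where between these two points is the top? The calculated path answers that the transition state lies at 71% of the stretch of the path in which the bonds change. On its position: the blind forecast that the transition state would be late does not hold: judged by how far the bond changes have come, the transition state is central.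

How high is the top? The saddle point stands for a barrier in electronic energy above the minimum at the reactant end of the path at B3LYP-D3(BJ)/def2-SVP in the gas phase that comes to 86.5 kcal/mol. A single-point energy on the same geometries yields a barrier in electronic energy above the minimum at the reactant end of the path at ωB97M-V/def2-TZVP//B3LYP-D3(BJ)/def2-SVP in the gas phase that comes to 91.2 kcal/mol. The blind forecast of 75.0 kcal/mol for the barrier in electronic energy above the minimum at the reactant end of the path at B3LYP-D3(BJ)/def2-SVP in the gas phase came out 11.5 kcal/mol too low.

How far along is each of the two bonds when it is midway through its change? For the closing bond, C4-C5 is half changed at 71% of the stretch of the path in which the bonds change. For the opening bond, C4-C7 is half changed at 58% of that stretch. As for the sequence, the blind forecast that C4-C7 would change before C4-C5 along the path has the numbers leaning in its favour: they put C4-C7 ahead, though not by enough on every measure for a firm call.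

What remains is the shape of the path as a whole: the forecast that the path would run in two stages does not hold: the path has a single stage.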